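How far along its path does the saddle point of this step lie, and where does that stand among the steps of its class?

At the reactant end of the path, before any bond has started to change, stand two separate molecules: bromoketene, `O=C=CBr`, and tert-butoxyacetaldehyde, `CC(C)(C)OCC=O`. The step that joins them, with the reacting atoms labelled, is `O=[C:9]=[CH:2]Br.CC(C)(C)OC[CH:4]=[O:1]>>CC(C)(C)OC[C@@H:4]1[C@@H:2](Br)[C:9](=O)[O:1]1`. The step drawn here, read from left to right, is a [2+2] cycloaddition of a ketene with a carbonyl compound to a beta-lactone.

Start with the ketene. Its core is a chain of three atoms: an oxygen, the central carbon C9 and the terminal carbon C2, joined by two double bonds that share C9. C2 carries a bromine atom and one hydrogen. C9 carries nothing beyond that oxygen and C2.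

Now the aldehyde. Its carbonyl carbon C4 is double-bonded to O1 and carries one hydrogen and a methylene group. That methylene group is joined to an ether oxygen, and the ether oxygen to a tert-butyl group, a quaternary carbon with three methyl groups. So C4 carries a tert-butoxymethyl group, and the ether oxygen stands two bonds from C4. O1 carries no substituent.

Two bonds form. C2-C4 is a new bond between the bromine-bearing ketene carbon and the aldehyde carbon. C9-O1 is a new bond between the central ketene carbon and the aldehyde oxygen. C2-C9 drops to a single bond, and C4-O1 drops to a single bond. The double bond from C9 to the ketene oxygen stands on both sides of the arrow, so this oxygen becomes the carbonyl oxygen of the lactone.

The product as drawn holds a four-membered ring. Going round it, one meets C2, C4, O1 and C9, and then C2 again. C2 carries the bromine and its hydrogen, C4 its hydrogen and the tert-butoxymethyl group, and C9 the carbonyl oxygen. C2 and C4 are the two stereocentres of the product, and the structure is drawn with one configuration at each. The bromine and the tert-butoxymethyl group stand on neighbouring ring atoms, joined by the new C2-C4 bond.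

Energies are electronic, at B3LYP-D3(BJ)/def2-SVP in the gas phase, counted from the complex of the two partners; how far a bond has come means the share made of its change in Wiberg bond order between the path's two ends. 21.5 kcal/mol is the barrier, -29.4 kcal/mol the reaction energy. The saddle point has C2-C4 at 2.42 Å (bond order 0.29) and C9-O1 at 1.64 Å (bond order 0.57). 41%: so far, on the mean, the two forming bonds have come at the saddle point; over 342 steps of the class, computed alike, the median is 34%, and the middle eight tenths run from 29% to 41%: this step lies at the upper edge of that span, within a point of its end. Cut in two at their median reaction energy, -30.7 kcal/mol, these steps part so: the more downhill half has its saddle points at a median of 32%, the other half at 36%: 4 points apart, the more downhill half the less far along, but step by step the tie is weak (a correlation of +0.33 between reaction energy and progress; under +0.50): in this class the two halves do not part clearly; this step is of the less downhill half. From class to class: of the 87 classes computed alike, the third whose median reaction energies are the most downhill (-107.9 kcal/mol to -31.5 kcal/mol) has its classes' saddle points at a median of 27%, the middle third 39%, the third at the uphill end (-9.5 kcal/mol to +39.7 kcal/mol) 51%; this step's class, at -30.7 kcal/mol, is of the middle third; for related steps textbooks know this direction, the more downhill the earlier the saddle point, as the Hammond postulate. In this step's class the bonds have come within 7 points of the class's median in eight of ten or more of the steps: so much to allow for on a next step of the class.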